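Which groups sit on the reacting atoms of `Clc1ccc(/[CH:2]=[CH:1]/[CH2:3][O:5][C:8]#[N:9])cc1>>Clc1ccc([C@@H:2]([N:9]=[C:8]=[O:5])[CH:1]=[CH2:3])cc1`? In the reactant, C2 is an alkene carbon that bears one hydrogen and a benzene ring with chlorine para to the chain. C1, the other alkene carbon, bears one hydrogen and the methylene carbon C3. The ring and C3 are drawn trans across C1-C2. C3 bears O5, and O5 is joined to C8, the carbon of a cyano group whose nitrogen is N9.

The step drawn here, read from left to right, is a [3,3]-sigmatropic rearrangement of an allylic cyanate or thiocyanate to an isocyanate or isothiocyanate.

What changes at the oxygen? The bond O5-C3 breaks. C8-O5 rises to a double bond. N9-C8, drawn triple in the reactant, drops to a double bond.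

What changes along the carbon chain? C3-C1 rises to a double bond, and C1-C2 drops to a single bond.

Which atoms are newly joined? N9 and C2 stand at the two ends of the chain N9, C8, O5, C3, C1, C2, and N9-C2 is the one bond that forms. At the saddle point these reacting atoms form a ring of six atoms.

Which bonds stay out of the change? The bond from C2 to the benzene ring and the bond to chlorine stand on neither side of the account.

What is new in the product? C2 now bears an isocyanate group through N9, together with a vinyl group that ends in C3, the chlorinated ring and one hydrogen. These are four different groups, so C2 is a stereocentre, drawn with one defined configuration.

B3LYP-D3(BJ)/def2-SVP, gas phase, for energies, geometries and harmonic frequencies alike; in this class one molecule passes through the saddle point, and both barriers count from the reactant at its lowest located minimum.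

Vibrations keep half a quantum each even at absolute zero: the zero-point energy; its change on the way to the saddle point goes into the barrier.

A correction of -1.4 kcal/mol leads from 12.9 kcal/mol in electronic energy to 11.5 kcal/mol with zero-point energy.

168 reactions of the class are counted: their median correction is -0.9 kcal/mol, and four of five run from -1.4 kcal/mol to -0.6 kcal/mol.

What to try on a further reaction of the class: take off 0.9 kcal/mol, allow a margin of 0.5 kcal/mol; at least four cases in five stayed inside that.

12.9 kcal/mol less 0.9 kcal/mol leaves 12.0 kcal/mol; computed: 11.5 kcal/mol; the gap, 0.5 kcal/mol, lies inside the margin.

How often such an estimate holds was counted on some computed cases of the class; for further cases it may hold less often.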